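`COC(=O)C[C:1]1([N+:2](=[O:6])[O-:9])CC[CH2:8]1`

A nitro group and a methylene arm ending in a methyl ester sit on the same ring carbon, C1, and the ring carbon next door, C8, is a methylene that bears H8 and a second hydrogen. The step as drawn is `COC(=O)C[C:1]1([N+:2](=[O:6])[O-:9])CC[CH2:8]1>>COC(=O)C[C:1]1=[CH:8]CC1.[N:2](=[O:6])[OH:9]`. The step drawn here, read from left to right, is a five-centre loss of nitrous acid from a nitroalkane.

The left-hand molecule is `COC(=O)C[C:1]1([N+:2](=[O:6])[O-:9])CC[CH2:8]1`, a cyclobutane: its ring has four carbon atoms. Formal charges mark its nitro group, plus on N2 and minus on O9, with O6 joined to N2 by a double bond. Read along the bonds of this molecule, H8, C8, C1, N2 and O9 lie in an unbroken chain of five atoms, and the new bond H8-O9 joins the two ends of that chain.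

The right-hand side holds two molecules. One is `COC(=O)C[C:1]1=[CH:8]CC1`, a cyclobutene with the ester arm on C1 and one hydrogen left on C8. The other is `[O:6]=[N:2][OH:9]`, nitrous acid, with the former H8 bonded to O9. Two bonds are gone, H8-C8 and C1-N2. C8-C1 rises to a double bond. N2 and O9 have lost their formal charges.

The level is B3LYP-D3(BJ)/def2-SVP in the gas phase, for geometries and harmonic frequencies too; in this class one molecule becomes two; both reaction energies are differences between the separate, relaxed molecules of the two sides, product side less reactant side. A correction of -4.5 kcal/mol leads from this step's reaction energy of 32.6 kcal/mol in electronic energy to 28.1 kcal/mol with zero-point energy. Splitting one molecule into two turns some vibrations into free motion; each vibration holds zero-point energy even at absolute zero, and the product side carries less of that energy: the shortfall is the correction. Across all classes, over 8,900 computed steps in which one molecule becomes two (none larger than 27 non-hydrogen atoms), the corrections centre on a median of -3.7 kcal/mol, with four in five between -5.0 kcal/mol and -2.4 kcal/mol; without a class to go by, the rule by the count of molecules gives the estimate: the electronic reaction energy less 3.7 kcal/mol, with a margin of 1.3 kcal/mol. Among 94 counted steps of this class the median correction is -4.4 kcal/mol; -4.7 kcal/mol to -3.8 kcal/mol holds four in five; this step's own correction lies inside that range. For a further step of the class: take 4.4 kcal/mol off its electronic reaction energy to obtain the one with zero-point energy; margin 0.6 kcal/mol, and at least four in five of the counted corrections lie that near the median; neither margin says how accurate a reaction energy is at this level: each measures the spread of the correction. On this step, by the count of molecules alone, 32.6 kcal/mol less 3.7 kcal/mol gives 28.9 kcal/mol, which lies 0.8 kcal/mol from the computed 28.1 kcal/mol: inside the count's margin of 1.3 kcal/mol. The class's rule, worked likewise: 32.6 kcal/mol less 4.4 kcal/mol gives 28.2 kcal/mol, and that lies 0.1 kcal/mol from the computed 28.1 kcal/mol, inside the class's margin of 0.6 kcal/mol; on this step the class's rule is the closer of the two.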